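Start from the drawing, `N#CC[N:8]=[N+:9]=[N-:7].COC[CH:6]=[CH2:1]>>COC[C@H:6]1[N:8](CC#N)[N:9]=[N:7][CH2:1]1`, and from the groups at the reacting atoms. The azide `N#CC[N:8]=[N+:9]=[N-:7]` carries a cyanomethyl group on N8: a methylene carbon bonded to N8, and beyond it the cyano group. N8 is the azide end that bears carbon, N9 is the central nitrogen with the formal plus charge, and N7 is the bare terminal nitrogen with the formal minus charge. The alkene `COC[CH:6]=[CH2:1]` has C6 and C1 joined by the double bond. C6 bears one hydrogen and a methoxymethyl group: a methylene carbon right next to C6, then the ether oxygen, then a methyl group on that oxygen. C1 is a plain methylene end, with two hydrogens and nothing else. As drawn, from left to right, this step is a 1,3-dipolar cycloaddition of an azide to an alkene. Two bonds form, and each joins an end of the azide to an end of the alkene: N8-C6 forms, and N7-C1 forms. The substituted alkene carbon is thus bonded to the substituted azide nitrogen, and the methylene end to the bare nitrogen. N8-N9 drops to a single bond, and C6-C1 drops to a single bond. The cyano group and the ether oxygen stand unchanged on both sides of the arrow. The product `COC[C@@H:6]1[CH2:1][N:7]=[N:9][N:8]1CC#N` has a new five-membered ring of three nitrogens and two carbons, and it carries no formal charge. N8 is now a neutral ring nitrogen that still bears the cyanomethyl group, C6 is a ring carbon with the methoxymethyl group and one hydrogen, drawn as a stereocentre, and C1 is a ring methylene bonded to N7. The geometries come from B3LYP-D3(BJ)/def2-SVP; the barriers, electronic energies in the gas phase, count from the separated molecules. From M06-2X/def2-TZVP to ωB97M-V/def2-TZVP this step's barrier goes from 15.7 kcal/mol to 13.7 kcal/mol: by -2.0 kcal/mol. In its class, 443 steps computed alike, the same change comes to -2.4 kcal/mol in the median and to between -2.7 kcal/mol and -1.9 kcal/mol in eight of ten: this step lies inside that span. What to allow for on a next step of this class computed alike: 0.5 kcal/mol around the barrier at M06-2X/def2-TZVP with the class's median added, as in eight of ten or more of these steps. For this step the sum is 13.3 kcal/mol and the barrier at ωB97M-V/def2-TZVP 13.7 kcal/mol: 0.4 kcal/mol apart, within the allowance.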